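Faced with `FC(F)(F)/[C:6](=[CH:9]\CCCC[CH:2]=[CH2:4])[CH:1]=[CH2:5]>>FC(F)(F)[C:6]1=[CH:1][CH2:5][CH2:4][C@H:2]2CCCC[C@@H:9]21`, the forecaster reasoned that the diene spanning C5, C1, C6 and C9 would add across the isolated terminal alkene of C2 and C4.

The step drawn here, read from left to right, is an intramolecular Diels-Alder reaction.

Read off the drawing, C9-C2 and C5-C4 are the two bonds that form. C9 and C2 are linked by a chain of four methylene groups, so a second ring closes in the same step. The product has two six-membered rings that share one bond. In the drawn product, C6-C1 rises to a double bond, and C9-C6, C1-C5 and C2-C4 drop to single bonds. The trifluoromethyl group stands on C6, and C5 and C4 are the two methylene ends.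

The forecaster reasoned that the trifluoromethyl group would bear directly on neither forming bond. It expected this group to draw electron density from the diene, and it thought that the pairing would then be somewhat less favorable than for a plain hydrocarbon diene. To the forecaster the alkene carried no activating group at all. With no strong donor and acceptor pairing in view, the barrier should lie in the range of unactivated thermal additions. The forecaster expected the tether to add a little to that barrier on its way into the trans approach.

The forecaster expected the two forming bonds to be unequal. It reasoned that the tether would hold C9 and C2 close. It expected bonding to develop sooner at the substituted carbon C2, so C9-C2 should be the shorter bond. C5-C4 between the two unsubstituted ends should be the longer one. The forecaster judged that both partial bonds would still be well stretched, and it concluded that the transition state should be central on the path.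

Energies are given in electronic energy at ωB97M-V/def2-TZVP//B3LYP-D3(BJ)/def2-SVP in the gas phase, unless something else is named, and a barrier is counted from the minimum at the reactant end of the path. From the open-chain reactant to the product with its two rings, the path has a single stage. The climb to the saddle point amounts to a barrier of 18.5 kcal/mol in electronic energy above the minimum at the reactant end of the path at ωB97M-V/def2-TZVP//B3LYP-D3(BJ)/def2-SVP in the gas phase. The blind forecast of 27.0 kcal/mol for the barrier in electronic energy above the minimum at the reactant end of the path at ωB97M-V/def2-TZVP//B3LYP-D3(BJ)/def2-SVP in the gas phase was 8.5 kcal/mol too high. Over the whole step the calculation arrives at a -46.0 kcal/mol reaction energy in electronic energy between the minima at the two ends of the path at ωB97M-V/def2-TZVP//B3LYP-D3(BJ)/def2-SVP in the gas phase.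

The saddle point has the trans shape: the two rings meet at the reacting bond C9-C2, and the two atoms on its carbons that lie in neither ring are on opposite sides of that bond. For this bond the optimised structures have C9-C2 measuring 1.56 Å at the product end of the path and C9-C2 measuring 2.30 Å at the transition state. The forecast of 2.15 Å for C9-C2 was 0.15 Å too short, which counts as a hit. The bond between the two methylene ends comes with C5-C4 measuring 1.54 Å at the product end of the path and C5-C4 measuring 2.28 Å at the transition state. For this partner bond, the forecast of 2.30 Å for C5-C4 was 0.02 Å too long, which counts as a hit. C9-C2 at the transition state, 2.30 Å, and C5-C4, 2.28 Å, are about the same.

The electronic picture of the same structure comes next, and charges are IAO charges and bond orders are Wiberg bond orders in the IAO basis, at B3LYP-D3(BJ)/def2-SVP. The two new bonds carry a C9-C2 bond order of 0.31 at the transition state and a C5-C4 bond order of 0.34. The bond order of C9-C2 at the transition state, 0.31, and that of C5-C4, 0.34, are about the same. The bonds of the drawn diene show a C6-C1 bond order of 1.32 at the transition state, a C9-C6 bond order of 1.47 and a C1-C5 bond order of 1.55. The bond of the alkene shows a C2-C4 bond order of 1.56.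

How far have the new bonds come? C9-C2 stands at 32% of its change in bond order, and C5-C4 stands at 34% of its change in bond order. On average the two forming bonds stand at 33% of their change in bond order. C5-C4 and C9-C2 are about equally far along at the transition state. Turning to the place of the saddle point on the path, the blind forecast that the transition state would be central does not hold: the transition state is early.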